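`C[C:5]1(C)[O:7][CH:4]=[C:6]1C(=O)C(F)(F)F>>C[C:5](C)=[C:6](C(=O)C(F)(F)F)[CH:4]=[O:7]`

`C[C:5]1(C)[O:7][CH:4]=[C:6]1c1ccc(C#N)cc1>>C[C:5](C)=[C:6](c1ccc(C#N)cc1)[CH:4]=[O:7]`

As drawn, from left to right, either reaction is a four-electron ring opening of a 2H-oxete.

Common to both reactions is a four-membered ring of one oxygen and three carbon atoms. Around this ring, C5 carries two methyl groups and is bonded to O7 and C6, O7 links C5 to C4, and C4, which bears one hydrogen, is double-bonded to C6. The same change takes place in the trifluoroacetyl member and the 4-cyanophenyl member: O7-C5 breaks, which opens the ring, and no bond forms between previously unlinked atoms. In the same step, C4-C6 drops to a single bond, C6-C5 rises to a double bond and O7-C4 rises to a double bond. The one group that differs sits on C6, a ring atom directly bonded to C4 and to C5, the carbon of the breaking bond. In the trifluoroacetyl member, C6 carries a ketone carbonyl whose carbon holds a trifluoromethyl group; in the 4-cyanophenyl member, it carries a benzene ring with a cyano group para to the point of attachment. Each product is an open-chain aldehyde: C4 and O7 make up the formyl group on C6, C6 keeps the varied group, and C5, with its two methyl groups, stands double-bonded to C6.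

Either member's barrier starts from the reactant at its lowest located minimum; electronic energy and the gas phase apply to every barrier here; both levels use one set of geometries, optimised at B3LYP-D3(BJ)/def2-SVP; no lower barrier is named where the two lie within 1.0 kcal/mol. At B3LYP-D3(BJ)/def2-SVP one finds a barrier of 18.9 kcal/mol for the trifluoroacetyl member and of 23.9 kcal/mol for the 4-cyanophenyl member; the gap is 5.0 kcal/mol, and the lower barrier is the trifluoroacetyl member's. The trifluoroacetyl member comes to a barrier of 17.4 kcal/mol at B3LYP-D3(BJ)/def2-TZVP, the 4-cyanophenyl member to one of 22.2 kcal/mol, a gap of 4.8 kcal/mol with the trifluoroacetyl member as the lower. From B3LYP-D3(BJ)/def2-SVP to B3LYP-D3(BJ)/def2-TZVP the trifluoroacetyl member's barrier moves by -1.5 kcal/mol and the 4-cyanophenyl member's by -1.7 kcal/mol; the gap between the two, counted as the 4-cyanophenyl member's barrier less the trifluoroacetyl member's, changes from +5.0 kcal/mol to +4.8 kcal/mol, by 0.2 kcal/mol. Across 368 counted pairs of 264 reactions in this class, a gap moves by 0.3 kcal/mol in the median where a barrier moves by 1.8 kcal/mol (sizes alone), and by 0.6 kcal/mol or less in eight pairs of ten; the order that is called at B3LYP-D3(BJ)/def2-SVP, in 296 pairs, stands at B3LYP-D3(BJ)/def2-TZVP in 291, is turned round in none and is too close to call in 5; the count takes in this pair too. Should a further pair of this class come up, what the gap is at B3LYP-D3(BJ)/def2-SVP serves as the estimate at B3LYP-D3(BJ)/def2-TZVP, and eight of ten stay within 0.6 kcal/mol of that; a single barrier is another matter: its median move, 1.8 kcal/mol, is at least twice the gap's, 0.3 kcal/mol; these numbers are on the change of level alone, not on how true either level is. Worked on this pair: a move of 0.2 kcal/mol, within the allowance of 0.6 kcal/mol; the pair's order holds: the trifluoroacetyl member has the lower barrier at B3LYP-D3(BJ)/def2-SVP and at B3LYP-D3(BJ)/def2-TZVP.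

How often such an estimate holds was counted on some computed cases of the class; for further cases it may hold less often.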